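The 2-chlorophenyl member: `[CH3:9][OH:7].FC(F)(F)[C:1](c1ccccc1Cl)=[O:3]>>[CH2:9]=[O:7].FC(F)(F)[C@H:1](c1ccccc1Cl)[OH:3]`. The 2-pyridyl member: `[CH3:9][OH:7].FC(F)(F)[C:1](c1ccccn1)=[O:3]>>[CH2:9]=[O:7].FC(F)(F)[C@H:1](c1ccccn1)[OH:3]`. The two reactions drawn here belong to one class: read from left to right, each is an uncatalysed transfer of two hydrogens from an alcohol to a carbonyl group.

The 2-chlorophenyl member and the 2-pyridyl member share one alcohol, one kind of reacting carbonyl group and one set of bond changes. The alcohol is methanol: C9 is its carbon, O7 its oxygen, H7 the hydrogen on O7, and H9 one of the three hydrogens on C9. The partner in each member is a ketone whose carbonyl carbon C1 is double-bonded to O3 and carries a trifluoromethyl group. In both members two bonds form and two break: H9-C1 and H7-O3 form, H9-C9 and O7-H7 break. C9-O7 rises to a double bond, and C1-O3 drops to a single bond. The products are formaldehyde, made up of C9, O7 and the two hydrogens that stay on C9, and a secondary alcohol in which C1 bears the former H9, the hydroxyl group of O3 and the former H7, the trifluoromethyl group and the ring.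

The one group that is changed is the six-membered ring on C1, so it is bonded directly to an atom that gains a bond. In the 2-chlorophenyl member it is a benzene ring with a chlorine on the ring carbon next to the one attached to C1. In the 2-pyridyl member it is a pyridine ring whose nitrogen stands in that same neighbouring ring position. The chlorine and the ring nitrogen take part in no bond that forms or breaks.

Both media use one set of geometries, optimised in the gas phase; gaps of 1.0 kcal/mol or less are left uncalled; both members' barriers are counted from the separated molecules; the kind of energy and the level stay the same throughout: electronic energy, at B3LYP-D3(BJ)/def2-SVP. In the gas phase the barrier is 16.4 kcal/mol for the 2-chlorophenyl member and 19.7 kcal/mol for the 2-pyridyl member: the two lie 3.3 kcal/mol apart, and the 2-chlorophenyl member has the lower barrier. The barriers in a conductor-like polarizable continuum model of toluene are 18.1 kcal/mol for the 2-chlorophenyl member and 21.2 kcal/mol for the 2-pyridyl member; between the two lies a gap of 3.1 kcal/mol, the 2-chlorophenyl member being the lower. The 2-chlorophenyl member's barrier moves by +1.7 kcal/mol from the gas phase to the conductor-like model of toluene, the 2-pyridyl member's by +1.5 kcal/mol; the gap, the 2-pyridyl member's barrier less the 2-chlorophenyl member's, goes from +3.3 kcal/mol to +3.1 kcal/mol: a move of 0.2 kcal/mol. Over 250 counted pairs, made of 226 reactions of this class, the median size of a barrier's move is 1.4 kcal/mol, that of a gap's move 0.2 kcal/mol; 0.5 kcal/mol or less is the move of eight gaps in ten; among the 136 pairs with a called gap in the gas phase the order is the same in the conductor-like model of toluene for 121, the other way round for none and too close to call for 15; this pair is one of those counted. If a further pair of this class is in question, what the gap is in the gas phase serves as the estimate in the conductor-like model of toluene, and eight of ten stay within 0.5 kcal/mol of that; the barriers themselves move at least twice as far: 1.4 kcal/mol in the median against 0.2 kcal/mol; the 0.5 kcal/mol comes from the spread of the gaps' moves and says nothing of the error of the continuum model. This pair's gap moves by 0.2 kcal/mol, within the allowance of 0.5 kcal/mol; the order of the two holds, with the 2-chlorophenyl member the lower in the gas phase as in the conductor-like model of toluene.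

How often such an estimate holds was counted on some computed cases of the class; for further cases it may hold less often.

Outside that comparison, on the same geometries, the more reliable ωB97M-V/def2-TZVP gives gas-phase barriers of 25.9 kcal/mol for the 2-chlorophenyl member and 28.5 kcal/mol for the 2-pyridyl member.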